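Question: in the step `C[S@@:9](=[O:7])[C@@:3]1(C#N)CCCC[CH2:8]1>>C[S:9][OH:7].N#C[C:3]1=[CH:8]CCCC1`, which bonds change, and how does its computed barrier stand within its class?

As drawn, from left to right, this step is a sulfoxide syn elimination.

One bond must be made, H8-O7, and two must be broken, H8-C8 and C3-S9. The reactant is a sulfoxide on a six-membered carbon ring. Its sulfur, S9, carries a methyl group and is doubly bonded to the oxygen O7, and its third substituent is the ring carbon C3. C3 also bears a cyano group and has no hydrogen. Beside it in the ring stands C8, a methylene carbon, and H8 is one of the two hydrogens on C8. H8 passes from C8 to O7, and S9 leaves C3. C8-C3 rises to a double bond. The step gives two molecules. One is methanesulfenic acid, in which S9 bears the methyl group and a singly bonded O7, and O7 bears the former H8. The other is a cyclohexene with the cyano group on the alkene carbon C3 and one hydrogen on the alkene carbon C8.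

The barriers told here are electronic energies, all at B3LYP-D3(BJ)/def2-SVP; nothing was optimised in a solvent model: the gas-phase geometries are kept, and the energy in such a model is computed on them as they are; every barrier is taken from the reactant at its lowest located minimum. From the gas phase to a conductor-like polarizable continuum model of acetonitrile this step's barrier goes from 22.0 kcal/mol to 23.9 kcal/mol; that makes a shift of +1.9 kcal/mol. With 106 steps of this class counted, eight of ten shifts lie from +0.8 kcal/mol to +3.0 kcal/mol, around a median of +2.0 kcal/mol; this step, itself counted, lies within that span. Where a further step of this class comes in, add 2.0 kcal/mol to the value in the gas phase, and the result estimates that step's barrier in the conductor-like model of acetonitrile; the margin on that is 1.2 kcal/mol, the span's greatest distance from the median; the margin speaks of the shift alone and leaves open whether the continuum model is right; with 1.2 kcal/mol of margin on 2.0 kcal/mol, eight cases of ten share the sign of the shift, while its size runs from +0.8 kcal/mol to +3.0 kcal/mol. Worked through for this step, 22.0 kcal/mol plus 2.0 kcal/mol equals 24.0 kcal/mol; in the conductor-like model of acetonitrile the calculation finds 23.9 kcal/mol, a distance of 0.1 kcal/mol, inside the margin; the barrier in the gas phase, left as it is, lies 1.9 kcal/mol from the value computed in the conductor-like model of acetonitrile. B3LYP-D3(BJ)/def2-SVP puts this step's gas-phase barrier too low: on the same geometries ωB97M-V/def2-TZVP gives 37.2 kcal/mol.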